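Start with the bonds. In `[CH2:9]=[CH:11][CH2:6][O:2][c:3]1[cH:10][cH:8][cH:5]c(-c2ccc(Cl)cc2)c1` you have to make C10-C9 and break O2-C6. What is C10? It is the ring carbon next to C3, and C3 is the carbon that carries the oxygen. And C9? It is the terminal carbon of the allyl group.

What else has to change in the drawing? C3-O2 rises to a double bond, C6-C11 rises to a double bond, and C11-C9 drops to a single bond. Inside the ring, C10-C3 and C10-C8 drop to single bonds and C8-C5 rises to a double bond. You arrive at the ketone `[CH2:6]=[CH:11][CH2:9][C@H:10]1[CH:8]=[CH:5]C(c2ccc(Cl)cc2)=C[C:3]1=[O:2]`, where C10 carries a hydrogen and the allyl group, now attached through C9.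

The saddle point of this step has a chair ring of six of the eight labelled atoms: C3, O2, C6, C11, C9 and C10. C10-C8 and C8-C5 lie outside it. That saddle point and the minima on both sides were optimised at B3LYP-D3(BJ)/def2-SVP in the gas phase, and M06-2X/6-31G(d) and PBE0-D3(BJ)/def2-SVP enter as single points on those geometries.

Two questions are open for you. What does each of those two single-point levels do to the barrier? And what barrier stands at each level?

Barriers are counted from the reactant at its lowest located minimum; unless something else is named they are given in electronic energy, in the gas phase, at B3LYP-D3(BJ)/def2-SVP. You take the shifts one level at a time. Going from B3LYP-D3(BJ)/def2-SVP to M06-2X/6-31G(d)//B3LYP-D3(BJ)/def2-SVP, in electronic energy in the gas phase, raises the barrier, counted from the reactant at its lowest located minimum, by 7.3 kcal/mol. And the other single-point level? Going from B3LYP-D3(BJ)/def2-SVP to PBE0-D3(BJ)/def2-SVP//B3LYP-D3(BJ)/def2-SVP, in electronic energy in the gas phase, raises the barrier, counted from the reactant at its lowest located minimum, by 3.1 kcal/mol.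

And the barriers themselves? On the geometries optimised at B3LYP-D3(BJ)/def2-SVP, the saddle point's and those of the minima on both sides, the barrier in electronic energy above the reactant at its lowest located minimum in the gas phase comes to 34.5 kcal/mol at B3LYP-D3(BJ)/def2-SVP, 41.8 kcal/mol at M06-2X/6-31G(d) and 37.7 kcal/mol at PBE0-D3(BJ)/def2-SVP.

Now the two ends of the step, the ether against the ketone. Here the calculation has a reaction energy of 10.2 kcal/mol in electronic energy between the separate, relaxed molecules of the two sides at B3LYP-D3(BJ)/def2-SVP in the gas phase. Beside it stands a reaction energy of 12.4 kcal/mol in electronic energy between the separate, relaxed molecules of the two sides at M06-2X/6-31G(d)//B3LYP-D3(BJ)/def2-SVP in the gas phase. The third entry is a reaction energy of 10.0 kcal/mol in electronic energy between the separate, relaxed molecules of the two sides at PBE0-D3(BJ)/def2-SVP//B3LYP-D3(BJ)/def2-SVP in the gas phase.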